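How far along its path does the saddle point of the step `O=c1o[cH:1][cH:5][cH:3][c:2]1F.c1ccc([C:9]#[CH:6])nc1>>O=C1O[C@@H:1]2[CH:5]=[CH:3][C@@:2]1(F)[C:9](c1ccccn1)=[CH:6]2` lie, and how does its place compare with that of other steps of the same class?

Two bonds have to be made, C2-C9 and C1-C6, and no bond breaks as drawn. As drawn, from left to right, this step is a Diels-Alder reaction of a 2-pyrone with an alkyne.

The pyrone `O=c1o[cH:1][cH:5][cH:3][c:2]1F` is a six-membered ring of five carbon atoms and one oxygen atom. Going round from the ring oxygen, the atoms run C1, C5, C3, C2 and then the carbonyl carbon, which closes the ring back to the oxygen. Written with localised bonds, the ring has double bonds at C5-C1 and C2-C3 and a single bond at C3-C5. C1, C5 and C3 each carry one hydrogen. C2 carries the fluorine atom. Next to the reacting atoms, the ring oxygen stands on C1 and the carbonyl group stands on C2.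

The alkyne `[CH:6]#[C:9]c1ccccn1` has its triple bond at C9-C6. C6 is the terminal carbon and carries one hydrogen. C9 carries a pyridine ring, joined through the ring carbon next to the nitrogen.

The two ends of the four-carbon stretch of the pyrone, C1 and C2, take up the two alkyne carbons. C2 bonds to C9, so the carbon with the fluorine atom meets the carbon with the pyridine ring. C1 bonds to C6, so the carbon beside the ring oxygen meets the carbon with the hydrogen.

In the product `O=C1O[C@@H:1]2[CH:5]=[CH:3][C@@:2]1(F)[C:9](c1ccccn1)=[CH:6]2`, C1 and C2 are the bridgeheads of a bridged bicyclic skeleton. Three bridges join them: the ester group, with its oxygen on C1 and its carbonyl carbon on C2; the pair C5 and C3; and the pair C6 and C9. C2-C3 drops to a single bond, C5-C1 drops to a single bond, and C3-C5 rises to a double bond. C9-C6 drops from a triple to a double bond. C2 now bears the fluorine atom, the carbonyl carbon, C3 and C9, and so carries no hydrogen. C1 keeps its hydrogen, C6 keeps its hydrogen, and C9 keeps the pyridine ring.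

Energies are electronic, at B3LYP-D3(BJ)/def2-SVP in the gas phase, counted from the complex of the two partners; how far a bond has come means the share made of its change in Wiberg bond order between the path's two ends. The step has a barrier of 22.2 kcal/mol and a reaction energy of -31.7 kcal/mol. At the saddle point C2-C9 measures 2.57 Å (bond order 0.18) and C1-C6 measures 1.98 Å (bond order 0.47). The 375 steps of its class, computed alike, have a median of 33% for how far the two forming bonds have come at the saddle point, and eight of ten lie between 31% and 34%; here it is 33% on the mean: this step lies at that median. These steps split at their median reaction energy, -32.2 kcal/mol: the more downhill half has its saddle points at a median of 32%, the other half at 34%: in this class the bonds have come less far at the saddle points of the more downhill steps; this step is of the less downhill half. Its class beside two others computed alike, in the order of their median reaction energies; each gives that median and the median of how far the bonds have come at the saddle points: a 1,3-dipolar cycloaddition of an azomethine imine to an alkyne, 58 steps: -58.4 kcal/mol, 24%; this step's class, 375 steps: -32.2 kcal/mol, 33%; a 1,5-shift of an acyl group between the two oxygens of an enol ester of a 1,3-dicarbonyl compound, 213 steps: +0.2 kcal/mol, 50%. A next step of this step's class has 2 points to allow for around the class's median: eight of ten or more of its steps keep within that; less far the more downhill that next step is.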